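`CC(=O)[CH:2]=[N+:9]=[N-:3].CO/[CH:6]=[CH:1]/C`

Bonds to track: C2-C6 forms and N3-C1 forms. That is the whole list of bonds made, and as drawn nothing breaks outright. The labelled reaction, for reference, is `CC(=O)[CH:2]=[N+:9]=[N-:3].CO/[CH:6]=[CH:1]/C>>CO[C@@H:6]1[C@H:2](C(C)=O)[N:9]=[N:3][C@H:1]1C`.

Where the atoms sit. In `CC(=O)[CH:2]=[N+:9]=[N-:3]` the carbon C2 carries the acetyl group and is joined to N9, and N9 is joined to the terminal N3. As drawn, N9 has the positive formal charge and N3 the negative one. In `CO/[CH:6]=[CH:1]/C` the carbon C6 carries the methoxy group and C1 carries the methyl group, with a double bond between them. Joining C2 to C6 and N3 to C1 closes a ring. C2-N9 drops to a single bond and C6-C1 drops to a single bond. The product `CO[C@@H:6]1[C@H:2](C(C)=O)[N:9]=[N:3][C@H:1]1C` is a five-membered ring in which N9 and N3 are drawn with a double bond and the formal charges are gone.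

At the saddle point the reacting atoms C2, N9, N3, C1 and C6 form a ring of five atoms, and the acetyl carbonyl group is s-trans to the reacting C2-N9 double bond. The saddle point and the minima on both sides were optimised at B3LYP-D3(BJ)/def2-SVP in the gas phase. Every other level is a single point on those structures.

Questions for later me. How high is the barrier for this step? How many kcal/mol does the number differ when the level is changed and the structures are kept? What does the reaction energy do at each level?

Convention before any energy: unless something else is named, an energy here is an electronic energy at B3LYP-D3(BJ)/def2-SVP in the gas phase, and a barrier is counted from the separated molecules.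

Shifts, same functional with the other basis set: in electronic energy in the gas phase, the change from B3LYP-D3(BJ)/def2-SVP to B3LYP-D3(BJ)/def2-TZVP//B3LYP-D3(BJ)/def2-SVP raises the barrier, counted from the separated molecules, by 3.7 kcal/mol. Then the other functional: in electronic energy in the gas phase, the change from B3LYP-D3(BJ)/def2-SVP to ωB97X-D/def2-TZVP//B3LYP-D3(BJ)/def2-SVP raises the barrier, counted from the separated molecules, by 7.5 kcal/mol.

Now the barriers themselves, in that order of levels: keeping the structures of the saddle point and of the minima on both sides as B3LYP-D3(BJ)/def2-SVP gave them, the barrier in electronic energy above the separated molecules in the gas phase is 17.4 kcal/mol at B3LYP-D3(BJ)/def2-SVP, 21.1 kcal/mol at B3LYP-D3(BJ)/def2-TZVP and 25.0 kcal/mol at ωB97X-D/def2-TZVP.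

Reaction energies get their own paragraph. For the geometry's own level the calculation finds a reaction energy in electronic energy between the separate, relaxed molecules of the two sides at B3LYP-D3(BJ)/def2-SVP in the gas phase that comes to -22.5 kcal/mol. The next single point has a reaction energy in electronic energy between the separate, relaxed molecules of the two sides at B3LYP-D3(BJ)/def2-TZVP//B3LYP-D3(BJ)/def2-SVP in the gas phase that comes to -17.4 kcal/mol. The third entry in my notes is a reaction energy in electronic energy between the separate, relaxed molecules of the two sides at ωB97X-D/def2-TZVP//B3LYP-D3(BJ)/def2-SVP in the gas phase that comes to -25.2 kcal/mol.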